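Which bonds change in the reaction `COCc1ccc([C:8]#[N+:6][S-:5])cc1.Br[C:1]#[CH:9]>>COCc1ccc(-[c:8]2[n:6][s:5][c:1](Br)[cH:9]2)cc1`, and how is its barrier to be estimated? The bonds to be made are C8-C9 and S5-C1, and the bonds to be reduced in order are the two drawn triple bonds, C8-N6 and C9-C1. As drawn, from left to right, this step is a 1,3-dipolar cycloaddition of a nitrile sulfide to an alkyne.

The first molecule, `COCc1ccc([C:8]#[N+:6][S-:5])cc1`, is a benzene ring with two groups in para position. One is a methoxymethyl group: a methylene carbon joined to the ring and to an oxygen that bears a methyl group. The other is the nitrile sulfide unit, a chain of three atoms in which C8, joined to the ring, carries a triple bond to N6, and N6 carries a single bond to S5. As drawn, N6 has a formal positive charge and S5 a formal negative charge, and the molecule as a whole is neutral. The reacting ends of this chain are C8 and S5, with N6 between them. The second molecule, `Br[C:1]#[CH:9]`, is bromoacetylene: C1 carries a bromine atom, C9 carries a hydrogen, and the two carbons share a triple bond.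

The drawn product gives the pairing of the atoms. C8 bonds to C9, the hydrogen-bearing end of the alkyne, and S5 bonds to C1, the bromine-bearing end. Every atom of both reactants stays in the product, and no bond is broken outright. The product, `COCc1ccc(-[c:8]2[cH:9][c:1](Br)[s:5][n:6]2)cc1`, is an isothiazole, with a new five-membered ring of C8, N6, S5, C1 and C9. In this ring C8 bears the benzene ring, C1 the bromine atom and C9 the hydrogen, and the formal charges on N6 and S5 are gone.

In this class two molecules meet at the saddle point; level, geometries and harmonic frequencies: B3LYP-D3(BJ)/def2-SVP; ideal gases, 298.15 K, 1 atm each; barriers count from the separated molecules. The Gibbs free energy of activation is the electronic barrier plus the changes in zero-point energy and thermal enthalpy, plus the entropy term, which is minus the temperature times the change in entropy. The barrier goes from 8.1 kcal/mol in electronic energy to 18.9 kcal/mol in free energy: by +10.8 kcal/mol. By itself the entropy term is +10.8 kcal/mol: two molecules that moved freely are one unit at the saddle point, and that motion is now vibration. Over 337 counted reactions of the class: a median of +12.0 kcal/mol, +10.6 kcal/mol to +13.8 kcal/mol for four in five; here it lies inside that range. Among these reactions a correction of +12.0 kcal/mol brought the electronic barrier to the one in free energy, within a margin of 1.8 kcal/mol, in at least four cases in five. Here: 8.1 kcal/mol plus 12.0 kcal/mol makes 20.1 kcal/mol, against 18.9 kcal/mol computed: 1.2 kcal/mol apart, inside the margin.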